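Problem. Two aldehydes exchange groups in the reaction `C[CH:4]=O.C=[C:7](C)[CH:5]=O>>C=[C:7](C)[C:4](C)=O.O=[CH2:5]`. How high is the barrier, and what is the reaction energy? The energies are electronic energies at B3LYP-D3/TZVP in the gas phase, each side as the set optimised it, each molecule on its own: the energies and the saddle point come from the RGD1 data set, which assigned the saddle point to this reaction with a trained classifier and reports no path followed from it at a DFT level. Ours are the bond orders (Wiberg, IAO basis) and the IAO charges, at B3LYP-D3(BJ)/def2-SVP on the set's geometries.

Solution. What has to be known at the start is which bonds change. In the reactants H4 sits on the carbonyl carbon C4 of `C[CH:4]=O`, and the formyl carbon C5 sits on the vinylic carbon C7 of `C=[C:7](C)[CH:5]=O`. In the products C7 carries the acetyl carbon C4, and the former H4 sits on C5 in `[CH2:5]=O`. Thus C4-H4 breaks and C7-C5 breaks, while C5-H4 forms and C7-C4 forms. The reacting atoms make a ring of four atoms at the transition state.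

How costly should such an exchange be? The forecaster reasoned that two strong bonds had to be given up with no catalyst, charge or radical character to help. It reasoned that the oxygen lone pairs on both carbonyl carbons and a rather weak aldehydic bond to hydrogen would ease this only somewhat. The forecaster thought that an almost thermoneutral reaction would offer no help, so a very high barrier was expected.

How stretched should the two bonds to C7 be? The forecaster argued that the light hydrogen would bridge the carbonyl carbons, so both bonds to C7 should be stretched. It expected the breaking bond to be the longer one, because the formyl unit should detach to accept the hydrogen.

Now the height. The calculation finds a 70.8 kcal/mol barrier above the separate reactants. The blind forecast of 90.0 kcal/mol for the barrier was 19.2 kcal/mol too high. For the balance of the two sides the computed result is a reaction energy that comes to 4.7 kcal/mol. The way back has a reverse barrier above the separate products that comes to 66.2 kcal/mol.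

What does the four-membered ring look like? The optimised saddle point has lengths of 1.29 Å for C5-H4 and 1.97 Å for C7-C4 and 1.38 Å for C4-H4 and 1.85 Å for C7-C5 at the transition state. On the new carbon-carbon bond: the forecast of 1.85 Å for C7-C4 was 0.12 Å too short, which counts as a hit. The forecast of 2.00 Å for C7-C5 was 0.15 Å too long, which counts as a hit. But the guess that the breaking bond would be the longer one did not hold: C7-C5 is shorter than C7-C4.

How far has the bonding changed there? On average the four forming and breaking bonds stand at 51% of their change in bond order, and the transition state is central.

Answer: a barrier of 70.8 kcal/mol above the separate reactants at B3LYP-D3/TZVP; a reaction energy of 4.7 kcal/mol at B3LYP-D3/TZVP.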